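`C[C:1](c1ccc(C#N)cc1)=[CH2:5].C[C:4](=[O:6])[O:9][OH:3]`

Notes to self on this step. Starting with the drawn alkene: C1 carries a methyl group and a benzene ring with a cyano group para to the attachment, and C5 is a bare methylene end. On the other molecule, O3 is the terminal oxygen, bonded to H3 and O9. O9 sits on C4, which also holds the carbonyl oxygen O6 and a methyl group. The step as drawn is `C[C:1](c1ccc(C#N)cc1)=[CH2:5].C[C:4](=[O:6])[O:9][OH:3]>>C[C@:1]1(c2ccc(C#N)cc2)[CH2:5][O:3]1.C[C:4]([OH:6])=[O:9]`.

As drawn, from left to right, this step is an epoxidation of an alkene by a peracid (the Prilezhaev reaction).

Reading the two sides against each other, C5-O3 and C1-O3 form, and O3-O9 breaks. O3-H3 breaks and H3-O6 forms. C5-C1 drops to a single bond, C4-O6 drops to a single bond, and O9-C4 rises to a double bond. The alkene ends up as a three-membered ring of two carbons and one oxygen.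

How hard should this be? The forecaster reasoned that an electrophilic oxygen prefers electron-rich double bonds. A methyl group and a ring on C1 should then make this alkene fairly nucleophilic. The forecaster argued that the cyano group drains density from the double bond through the ring. That drain should place the barrier above that of ordinary alkenes. For the energy of the whole step, the forecaster reasoned that trading a weak oxygen-oxygen bond for strong carbon-oxygen bonds should make the step strongly exothermic. The lost conjugation between the ring and the former double bond would trim that slightly.

Now for the calculation. Energies are given in electronic energy at ωB97M-V/def2-TZVP//B3LYP-D3(BJ)/def2-SVP in the gas phase, unless something else is named, and a barrier is counted from the separated molecules. The saddle point comes out with a barrier of 23.6 kcal/mol in electronic energy above the separated molecules at ωB97M-V/def2-TZVP//B3LYP-D3(BJ)/def2-SVP in the gas phase. The blind forecast of 18.0 kcal/mol for the barrier in electronic energy above the separated molecules at ωB97M-V/def2-TZVP//B3LYP-D3(BJ)/def2-SVP in the gas phase was 5.6 kcal/mol too low.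

From that bare number, I go through the other kinds of energy one at a time. Zero-point energy comes next, with a barrier of 23.2 kcal/mol in electronic energy with zero-point energy above the separated molecules at ωB97M-V/def2-TZVP//B3LYP-D3(BJ)/def2-SVP in the gas phase. Enthalpy brings a barrier of 23.4 kcal/mol in enthalpy above the separated molecules at ωB97M-V/def2-TZVP//B3LYP-D3(BJ)/def2-SVP in the gas phase.

A free energy of activation is the Gibbs energy of the saddle point minus that of the starting molecules at a given temperature and standard state, the quantity that goes into a rate.

The harmonic treatment yields a barrier of 34.0 kcal/mol in free energy (harmonic, 1 atm) above the separated molecules at ωB97M-V/def2-TZVP//B3LYP-D3(BJ)/def2-SVP in the gas phase. Swapping the treatment of the low modes brings a barrier of 35.7 kcal/mol in free energy (low modes after Grimme, 1 atm) above the separated molecules at ωB97M-V/def2-TZVP//B3LYP-D3(BJ)/def2-SVP in the gas phase. A change of standard state leaves a barrier of 32.1 kcal/mol in free energy (harmonic, 1 M) above the separated molecules at ωB97M-V/def2-TZVP//B3LYP-D3(BJ)/def2-SVP in the gas phase. The Grimme version of that figure is a barrier of 33.8 kcal/mol in free energy (low modes after Grimme, 1 M) above the separated molecules at ωB97M-V/def2-TZVP//B3LYP-D3(BJ)/def2-SVP in the gas phase.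

Last, where the step leads. The step ends with a reaction energy of -50.6 kcal/mol in electronic energy between the separate, relaxed molecules of the two sides at ωB97M-V/def2-TZVP//B3LYP-D3(BJ)/def2-SVP in the gas phase. The blind forecast of -45.0 kcal/mol for the reaction energy in electronic energy between the separate, relaxed molecules of the two sides at ωB97M-V/def2-TZVP//B3LYP-D3(BJ)/def2-SVP in the gas phase was 5.6 kcal/mol too high. The path itself has a reaction energy of -52.4 kcal/mol in electronic energy between the minima at the two ends of the path at ωB97M-V/def2-TZVP//B3LYP-D3(BJ)/def2-SVP in the gas phase. The same path carries a reaction energy of -51.6 kcal/mol in electronic energy between the minima at the two ends of the path at B3LYP-D3(BJ)/def2-SVP in the gas phase.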